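`Fc1ccccc1/[CH:3]=[CH:2]/[CH2:7][N:4]=[N+:1]=[N-:9]`

Read the drawing from the aromatic end. A benzene ring with a fluorine on the carbon next to the point of attachment sits directly on C3. C3 is joined by a double bond to C2, and C2 is joined by a single bond to C7, a methylene carbon. The azide group hangs on C7 through N4. N1 is its middle nitrogen, with the formal positive charge, and N9 is its outer end, with the formal negative charge. The reacting atoms thus make a chain of six, three carbons and three nitrogens, with C3 at one end and N9 at the other.

The reaction as drawn is `Fc1ccccc1/[CH:3]=[CH:2]/[CH2:7][N:4]=[N+:1]=[N-:9]>>Fc1ccccc1[C@H:3]([N:9]=[N+:1]=[N-:4])[CH:2]=[CH2:7]`. The step drawn here, read from left to right, is a [3,3]-sigmatropic shift of an allylic azide (Winstein rearrangement).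

On the right-hand side the azide group sits on C3, and it is N9 that is bonded to carbon. N4 is the outer end of the azide group there. C3 carries four different groups on that side: the ring, the azide group, a hydrogen and a vinyl group, so it is a stereocentre. C7 is the methylene end of the vinyl group. N9-C3 forms and N4-C7 breaks. C2-C3 drops to a single bond and C7-C2 rises to a double bond. The ring and its fluorine are drawn alike on both sides.

For the numbers that come next, the level is B3LYP-D3(BJ)/def2-SVP in the gas phase and the energies are given in electronic energy, unless something else is named; a barrier is counted from the minimum at the reactant end of the path. In the same way, the bond orders are of Wiberg's kind, in the IAO basis and the charges are IAO charges.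

The two bonds to watch along the path are N9-C3 and N4-C7. 27% into the stretch of the path in which the bonds change, the electronic energy at B3LYP-D3(BJ)/def2-SVP in the gas phase stands at 20.6 kcal/mol above the minimum at the reactant end of the path; N9-C3 is 2.39 Å long (bond order 0.14), N4-C7 is 1.88 Å long (0.59).

Where does the transition state lie? The transition state comes at 51% of the stretch of the path in which the bonds change. The two forming and breaking bonds have made 54% of their change in bond order at the transition state, on average: by that measure (under 40% early, over 60% late) it is central; where it lies on the way, in per cent of the stretch, is another measure.

At that saddle point, read N9-C3 and N4-C7 again. 51% into the stretch of the path in which the bonds change, the electronic energy at B3LYP-D3(BJ)/def2-SVP in the gas phase stands at 25.3 kcal/mol above the minimum at the reactant end of the path; N9-C3 is 2.14 Å long (bond order 0.34), N4-C7 is 2.25 Å long (0.27). At 51% of that stretch the path is not yet at its end: the energy there lies 21.0 kcal/mol above the minimum at the product end of the path. The calculation gives a reaction energy in electronic energy between the minima at the two ends of the path at B3LYP-D3(BJ)/def2-SVP in the gas phase that comes to 4.3 kcal/mol.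

How high is the barrier of this step? This path has a 25.3 kcal/mol barrier in electronic energy above the minimum at the reactant end of the path at B3LYP-D3(BJ)/def2-SVP in the gas phase. Beside it stands a 28.0 kcal/mol barrier in electronic energy above the minimum at the reactant end of the path at ωB97M-V/def2-TZVP//B3LYP-D3(BJ)/def2-SVP in the gas phase. The path has a single stage.

Do N9-C3 and N4-C7 change together or one after the other? Along the path N9-C3 lags behind N4-C7. In numbers, N4-C7 reaches half of its change at 34% of the stretch of the path in which the bonds change, and N9-C3 reaches half of its change at 62% of that stretch.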